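`COc1ccccc1[C@@H:8]([CH3:1])[O:5][CH:4]=[O:3]>>COc1ccccc1[CH:8]=[CH2:1].[O:5]=[CH:4][OH:3]`

`CC(=O)c1ccc([C@@H:8]([CH3:1])[O:5][CH:4]=[O:3])cc1>>CC(=O)c1ccc([CH:8]=[CH2:1])cc1.[O:5]=[CH:4][OH:3]`

The pair shown is made of two reactions of a single class: each time, from left to right as drawn, an ester pyrolysis (syn elimination of an acid from a carboxylic or carbonic ester).

One swap separates the two: a methoxy group in the 2-methoxyphenyl member, an acetyl group in the 4-acetylphenyl member. Note to self on the left-hand side: one molecule each, a formate ester. C8 carries the benzene ring, the methyl carbon C1 and the oxygen O5; H1 is one of the hydrogens on C1; O5 is bonded to the formyl carbon C4, and C4 has its double bond to O3. On the right-hand side stand two molecules each: a styrene whose vinyl carbons are C8 and C1, and formic acid, which now holds the former H1 on O3. The bond changes are the same in both members. The O3-H1 bond forms. The C1-H1 bond and the C8-O5 bond break. C1-C8 rises to a double bond, O5-C4 rises to a double bond, and C4-O3 drops to a single bond. Placement of the swapped group, the same on both sides: it stands neither on an atom whose bonds change nor next to one. In the 2-methoxyphenyl member the methoxy oxygen is on the ring carbon adjacent to the ring carbon bonded to C8. In the 4-acetylphenyl member the acetyl group is on the ring carbon opposite that one.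

Lower means more negative or less positive, and a lower member is named only where the two differ by more than 1.0 kcal/mol; one definition serves both members: right-hand side less left-hand side, taken between the separate, relaxed molecules of the two sides; the structures of reactants and products were optimised once, at B3LYP-D3(BJ)/def2-SVP, and both levels use them; neither the kind of energy nor the medium changes: each number is an electronic reaction energy in the gas phase.

The 2-methoxyphenyl member has a reaction energy of 18.7 kcal/mol at M06-2X/def2-TZVP, the 4-acetylphenyl member one of 17.7 kcal/mol: a difference of 1.0 kcal/mol, too close to call.

At ωB97M-V/def2-TZVP, 19.2 kcal/mol is computed as the reaction energy of the 2-methoxyphenyl member, 18.1 kcal/mol as that of the 4-acetylphenyl member; the difference comes to 1.1 kcal/mol, and the lower value belongs to the 4-acetylphenyl member.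

The difference, the 4-acetylphenyl member's reaction energy less the 2-methoxyphenyl member's, is what a formal exchange would cost or give: the 4-acetylphenyl member's reaction forwards together with the 2-methoxyphenyl member's backwards.

The 2-methoxyphenyl member's reaction energy shifts by +0.5 kcal/mol between M06-2X/def2-TZVP and ωB97M-V/def2-TZVP; the 4-acetylphenyl member's shifts by +0.4 kcal/mol; the difference was -1.0 kcal/mol and becomes -1.1 kcal/mol: a change of 0.1 kcal/mol.

In this class, where 153 pairs of 163 reactions are counted, the median shift of a reaction energy is 0.3 kcal/mol in size, the median change of a difference 0.2 kcal/mol; eight in ten differences change by 0.6 kcal/mol or less; for the 79 pairs that can be ranked at M06-2X/def2-TZVP, the ranking at ωB97M-V/def2-TZVP is the same in 71, reversed in none and too close to call in 8; this pair is one of the pairs counted for the class.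

If a further pair from the class is to be judged, the difference at M06-2X/def2-TZVP serves as the estimate at ωB97M-V/def2-TZVP, to within 0.6 kcal/mol eight times out of ten; in 71 of the 79 ranked pairs the lower member stays the same; for a single reaction energy the median shift is 0.3 kcal/mol: above a difference's 0.2 kcal/mol, yet under twice that; agreement between the two settings is counted; the accuracy of either level is a separate matter.

In this pair the difference changes by 0.1 kcal/mol, within the rule's 0.6 kcal/mol; and a ranking is possible at ωB97M-V/def2-TZVP (the 4-acetylphenyl member lower) but not at M06-2X/def2-TZVP.

How often such an estimate holds was counted on some computed cases of the class; for further cases it may hold less often.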